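The bonds to be made and broken are read off the labelled reaction `C[C:1]1=[CH:7][C@@H:6]2[C:4](=O)[O:10][C@H:2]1[CH:11]=[C:5]2c1cccs1>>C[c:1]1[cH:7][cH:6][c:5](-c2cccs2)[cH:11][cH:2]1.O=[C:4]=[O:10]`. Two bonds break, C6-C4 and C2-O10, and no pair of atoms that stands apart on the left is joined by a new bond on the right. The left side is one molecule, and the right side holds two: the benzene derivative `Cc1ccc(-c2cccs2)cc1` and carbon dioxide `O=C=O`. The step drawn here, read from left to right, is a retro-Diels-Alder loss of carbon dioxide from the bicyclic adduct of a 2-pyrone and an alkyne.

In `C[C:1]1=[CH:7][C@@H:6]2[C:4](=O)[O:10][C@H:2]1[CH:11]=[C:5]2c1cccs1` the atoms C6 and C2 are the two bridgeheads. Three bridges of two atoms each run between them: C7 and C1, joined by a double bond; C5 and C11, joined by a double bond; and the lactone link of C4 and O10. C4 carries a doubly bonded oxygen, which has no label, and with O10 it makes up an ester group inside the bicyclic skeleton. Each pair of bridges closes a six-membered ring, three such rings in all, and the ring of C1, C7, C6, C5, C11 and C2 holds carbon atoms alone.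

C6 bears one hydrogen, and its other neighbours are C4, C5 and C7. C2 also bears one hydrogen, and its other neighbours are O10, C1 and C11. The substituents stand on the carbon bridges: C5, next to C6, carries a thienyl group, joined through the ring carbon beside sulfur, and C1, next to C2, carries a methyl group. C7 and C11 each bear one hydrogen.

As C6-C4 and C2-O10 break, C4 and O10 leave as one unit, and O10-C4 rises to a double bond, which gives carbon dioxide its two carbon-oxygen double bonds. C6 and C2 stay in the six-membered carbocycle. C6-C7, C6-C5, C1-C2 and C2-C11 gain double-bond character, and C7-C1 and C5-C11, drawn double on the left, end as bonds of the benzene ring. The methyl group stays on C1 and the thienyl group on C5, and these two carbons stand para to each other in that ring. Both stereocentres of the left side, C6 and C2, end as carbons of the benzene ring, each still bearing its hydrogen.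

At B3LYP-D3(BJ)/def2-SVP in the gas phase: electronic energies, counted from the minimum at the reactant end of the path; a bond's progress is the share made of its change in Wiberg bond order between the path's two ends. This step's barrier is 14.4 kcal/mol and its reaction energy -49.6 kcal/mol. The saddle point has C6-C4 at 1.72 Å (bond order 0.69) and C2-O10 at 1.95 Å (bond order 0.43). On the mean the two breaking bonds have come 38% of their way at the saddle point; the 372 steps of its class computed alike show a median of 39%, eight of ten between 36% and 41%: this step lies inside that span. Halved at the median of their reaction energies, -53.4 kcal/mol, these steps show a median of 39% at the saddle points of the more downhill half and of 39% in the other half: within a point of each other: in this class the two halves do not part; this step is of the less downhill half. Three classes, computed alike and ordered by their median reaction energies, each with that median and, behind it, the median of how far the bonds have come at its saddle points: this step's class, 372 steps: -53.4 kcal/mol, 39%; a 1,3-dipolar cycloaddition of an azimine to an alkene, 227 steps: -29.2 kcal/mol, 38%; a loss of carbon dioxide from a 1,3,4-oxathiazol-2-one to a nitrile sulfide, 237 steps: +8.3 kcal/mol, 62%. In 0 of every 100 steps of this step's class the bond that stands in C6-C4's place is further along at the saddle point than the one in C2-O10's, in 83 the other way round; in 17 the two are level or no call can be made; in this step C2-O10 is the further along. Within 3 points of the median of this step's class: there lie eight of ten or more of its steps, and so much a next step of the class has to allow for.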